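I start with what is drawn. The first molecule is `Br[c:7]1o[cH:6][cH:8][cH:5]1`, a five-membered ring with one oxygen. C7 carries the bromine and sits next to the ring oxygen. C6 sits on the other side of that oxygen and carries a hydrogen. C5 and C8 lie between them. The second molecule is `O=C[CH:3]=[CH2:2]`. C3 bears the aldehyde group. C2 is a plain methylene end.

Now the product, `O=C[C@@H:3]1[C@@:7]2(Br)O[C@H:6]([CH:8]=[CH:5]2)[CH2:2]1`. C7-C3 forms. C6-C2 forms. C3-C2 drops to a single bond. C7-C5 drops to a single bond, and C8-C6 drops to a single bond. C5-C8 rises to a double bond. The oxygen now bridges C7 and C6. At the transition state the reacting atoms form a ring of six atoms, endo, with the aldehyde partner s-cis.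

How high is the climb? The forecaster reasoned that the ring would give up its cyclic stabilisation only reluctantly. It reasoned that the bromine on C7 would pull electron density from an attacked carbon and would get in the way of the bond to C3. The forecaster thought the aldehyde group would ease the approach by making the alkene a better acceptor. For the reaction energy, the forecaster argued that the lost ring stabilisation and the price of the oxygen bridge would consume much of the gain from trading two pi bonds for two sigma bonds.

I need a convention before any value: unless something else is named, an energy here is an electronic energy at ωB97M-V/def2-TZVP on geometries from B3LYP-D3(BJ)/def2-SVP in the gas phase, and a barrier is counted from the separated molecules. For this saddle point I get a barrier in electronic energy above the separated molecules at ωB97M-V/def2-TZVP//B3LYP-D3(BJ)/def2-SVP in the gas phase that comes to 17.4 kcal/mol. On the height of the climb, the blind forecast of 19.0 kcal/mol for the barrier in electronic energy above the separated molecules at ωB97M-V/def2-TZVP//B3LYP-D3(BJ)/def2-SVP in the gas phase was 1.6 kcal/mol too high, which counts as a hit. The product side shows a reaction energy in electronic energy between the separate, relaxed molecules of the two sides at ωB97M-V/def2-TZVP//B3LYP-D3(BJ)/def2-SVP in the gas phase that comes to -15.7 kcal/mol. The blind forecast of -11.0 kcal/mol for the reaction energy in electronic energy between the separate, relaxed molecules of the two sides at ωB97M-V/def2-TZVP//B3LYP-D3(BJ)/def2-SVP in the gas phase was 4.7 kcal/mol too high.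

Same geometries, other levels. On the geometries optimised at B3LYP-D3(BJ)/def2-SVP, the saddle point's and those of the minima on both sides, the barrier in electronic energy above the separated molecules in the gas phase comes to 11.7 kcal/mol at B3LYP-D3(BJ)/def2-SVP, 13.9 kcal/mol at M06-2X/6-31G(d), 8.8 kcal/mol at PBE0-D3(BJ)/def2-SVP, 15.1 kcal/mol at ωB97X-D/def2-SVP and 17.4 kcal/mol at ωB97M-V/def2-TZVP. I take each shift against the geometry's own level. One step: going from B3LYP-D3(BJ)/def2-SVP to M06-2X/6-31G(d)//B3LYP-D3(BJ)/def2-SVP, in electronic energy in the gas phase, raises the barrier, counted from the separated molecules, by 2.2 kcal/mol. Another: going from B3LYP-D3(BJ)/def2-SVP to PBE0-D3(BJ)/def2-SVP//B3LYP-D3(BJ)/def2-SVP, in electronic energy in the gas phase, lowers the barrier, counted from the separated molecules, by 2.9 kcal/mol. The remaining one: going from B3LYP-D3(BJ)/def2-SVP to ωB97X-D/def2-SVP//B3LYP-D3(BJ)/def2-SVP, in electronic energy in the gas phase, raises the barrier, counted from the separated molecules, by 3.4 kcal/mol.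

Solvent comes at the end. For toluene, going from the gas phase to a conductor-like polarizable continuum model of toluene at B3LYP-D3(BJ)/def2-SVP, in electronic energy, moves the barrier, counted from the separated molecules, by 0.0 kcal/mol, which counts as about the same, and going from the gas phase to the SMD (solvation model based on density) continuum model of toluene at B3LYP-D3(BJ)/def2-SVP, in electronic energy, moves the barrier, counted from the separated molecules, by 0.3 kcal/mol, which counts as about the same. For acetonitrile, going from the gas phase to a conductor-like polarizable continuum model of acetonitrile at B3LYP-D3(BJ)/def2-SVP, in electronic energy, moves the barrier, counted from the separated molecules, by 0.0 kcal/mol, which counts as about the same, and going from the gas phase to the SMD (solvation model based on density) continuum model of acetonitrile at B3LYP-D3(BJ)/def2-SVP, in electronic energy, moves the barrier, counted from the separated molecules, by 0.6 kcal/mol, which counts as about the same.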